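`COC(=O)C[N:4]=[N+:2]=[N-:6].FC(F)C[C:3]#[CH:7]>>COC(=O)C[n:4]1[n:2][n:6][cH:7][c:3]1CC(F)F`

`COC(=O)C[N:4]=[N+:2]=[N-:6].FC(F)(F)C[C:3]#[CH:7]>>COC(=O)C[n:4]1[n:2][n:6][cH:7][c:3]1CC(F)(F)F`

The two reactions drawn here belong to one class: read from left to right, each is a 1,3-dipolar cycloaddition of an azide to an alkyne.

What stays the same in the difluoromethyl member and the trifluoromethyl member is the azide, a methyl ester whose methylene carbon carries the chain of three nitrogens. N4 is bonded to that methylene, N2 is the central nitrogen with a formal positive charge, and N6 is the terminal nitrogen with a formal negative charge. The reacting end of the alkyne is also the same in both: C7 is a terminal carbon bearing one hydrogen, and C3 is its triple-bonded neighbour, bearing a methylene. In both members two bonds form, N4-C3 and N6-C7, and no bond breaks as drawn. C3-C7 is a triple bond in the alkyne and a ring bond in the product. The one group that is changed is bonded to the methylene on C3: a difluoromethyl group in the difluoromethyl member, with two fluorines and one hydrogen on its carbon, and a trifluoromethyl group in the trifluoromethyl member, with three fluorines on its carbon. This carbon is two bonds from C3, with the methylene between them. Each product is a triazole, a five-membered ring of N4, N2, N6, C7 and C3. In that ring N4 carries the methylene of the ester, its neighbour C3 carries the fluorinated side chain, and C7 carries its hydrogen.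

Each structure is optimised at B3LYP-D3(BJ)/def2-SVP, and the harmonic frequencies are computed on it at the same level; two barriers that lie 1.0 kcal/mol or less apart count as too close to call; the level and the medium stay the same throughout: B3LYP-D3(BJ)/def2-SVP, in the gas phase; the two barriers have the same kind of zero: the separated molecules; for the free energies every molecule counts as an ideal gas at 1 atm and 298.15 K; from two separated molecules a barrier in free energy also counts the free motion that is lost when the two move as one at the saddle point, which the electronic energy leaves out.

The barriers in electronic energy are 11.7 kcal/mol for the difluoromethyl member and 11.9 kcal/mol for the trifluoromethyl member: the two lie 0.2 kcal/mol apart, too close to call.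

In free energy, the difluoromethyl member has a barrier of 24.1 kcal/mol and the trifluoromethyl member one of 25.5 kcal/mol: the two lie 1.4 kcal/mol apart, and the difluoromethyl member has the lower barrier.

With the change of the kind of energy the difluoromethyl member's barrier moves by +12.4 kcal/mol and the trifluoromethyl member's by +13.6 kcal/mol; with its sign, as the trifluoromethyl member's barrier less the difluoromethyl member's, the gap reads +0.2 kcal/mol and then +1.4 kcal/mol: a move of 1.2 kcal/mol.

With 420 pairs of 327 reactions of this class counted, the same change of the kind of energy moves a barrier by 12.5 kcal/mol in the median and a pair's gap by 0.5 kcal/mol, sizes without sign; eight of ten gaps move by 1.0 kcal/mol or less; where the gap is called in electronic energy, in 226 pairs, the order holds in free energy in 165, turns in 3 and is too close to call in 58; this pair is one of those counted.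

With a further pair of the class in view, the gap in electronic energy carries over to free energy as it is, within 1.0 kcal/mol in eight cases of ten; a single barrier is another matter: its median move, 12.5 kcal/mol, is at least twice the gap's, 0.5 kcal/mol; how true the harmonic treatment is lies outside these numbers.

The gap of this pair moves by 1.2 kcal/mol, which lies beyond the 1.0 kcal/mol that covers eight cases of ten; and an order that cannot be called in electronic energy is called in free energy: the lower barrier is the difluoromethyl member's.

How often such an estimate holds was counted on some computed cases of the class; for further cases it may hold less often.

Outside that comparison, on the same geometries, the more reliable ωB97M-V/def2-TZVP gives electronic barriers of 19.3 kcal/mol for the difluoromethyl member and 19.3 kcal/mol for the trifluoromethyl member.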